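`Fc1cccc([C:2]#[N+:5][O-:9])c1.FC(F)(F)[C:3]#[CH:1]>>Fc1cccc(-[c:2]2[n:5][o:9][c:3](C(F)(F)F)[cH:1]2)c1`

`Fc1cccc([C:2]#[N+:5][O-:9])c1.CCO[C:3]#[CH:1]>>CCO[c:3]1[o:9][n:5][c:2](-c2cccc(F)c2)[cH:1]1`

As drawn, from left to right, either reaction is a 1,3-dipolar cycloaddition of a nitrile oxide to an alkyne.

Same in both: the nitrile oxide. Its C2 carries a phenyl ring with a fluorine meta to the point of attachment, and C2 is triple-bonded to N5. N5 has the formal plus charge, and O9, bonded to N5, has the formal minus charge. Each partner is a terminal alkyne, with C1 carrying the hydrogen and triple-bonded to C3. Two bonds form in each reaction: C2-C1 and O9-C3. No bond is drawn as breaking. C2-N5 and C1-C3, triple in the reactants, stand as ring bonds in the product.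

The one change sits on C3. The trifluoromethyl member has a trifluoromethyl group there, bound through its carbon, and the ethoxy member has an ethoxy group, bound through its oxygen. C3 is one of the atoms that gains a new bond. The changed group is attached directly to a reacting atom.

Each product is an isoxazole, a five-membered ring running C2, N5, O9, C3, C1, with no formal charges left. The fluorophenyl ring stays on C2, C1 keeps its hydrogen, and the trifluoromethyl or ethoxy group stays on C3, next to the ring oxygen.

Both levels use one set of geometries, optimised at B3LYP-D3(BJ)/def2-SVP; either member's barrier starts from the separated molecules; at 1.0 kcal/mol or less a gap counts as too close to call; the barriers are given in electronic energy, in the gas phase.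

At B3LYP-D3(BJ)/def2-SVP one finds a barrier of 9.0 kcal/mol for the trifluoromethyl member and of 7.3 kcal/mol for the ethoxy member, a gap of 1.7 kcal/mol with the ethoxy member as the lower.

The trifluoromethyl member comes to a barrier of 12.8 kcal/mol at ωB97M-V/def2-TZVP, the ethoxy member to one of 13.0 kcal/mol: the two lie 0.2 kcal/mol apart, too close to call.

The trifluoromethyl member's barrier moves by +3.8 kcal/mol from B3LYP-D3(BJ)/def2-SVP to ωB97M-V/def2-TZVP, the ethoxy member's by +5.7 kcal/mol; the gap, the ethoxy member's barrier less the trifluoromethyl member's, goes from -1.7 kcal/mol to +0.2 kcal/mol: a move of 1.9 kcal/mol.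

Among 182 counted pairs that 139 reactions of the class form, the sizes of the moves have these medians: 4.2 kcal/mol for a barrier, 0.3 kcal/mol for a gap; for eight of ten gaps the move is 0.8 kcal/mol or less; where the gap is called at B3LYP-D3(BJ)/def2-SVP, in 99 pairs, the order holds at ωB97M-V/def2-TZVP in 88, turns in none and is too close to call in 11; the count takes in this pair too.

Turning to a further pair of the class, the estimate of the gap at ωB97M-V/def2-TZVP is the gap at B3LYP-D3(BJ)/def2-SVP, to within 0.8 kcal/mol in eight cases of ten; a single barrier is another matter: its median move, 4.2 kcal/mol, is at least twice the gap's, 0.3 kcal/mol; what is counted is what the change of level does to a pair's gap, not the error of either level.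

With 1.9 kcal/mol, the move of this pair's gap lies beyond the allowance of 0.8 kcal/mol; and the order that is called at B3LYP-D3(BJ)/def2-SVP cannot be called at ωB97M-V/def2-TZVP.

How often such an estimate holds was counted on some computed cases of the class; for further cases it may hold less often.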